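Bonds first, and the step lies before me: `[Rh+2:2]<-1<-2<-3<-4(<-[n:4]5c(SC)c(c(nc5-c5[cH:1]cccc5)OCC(=O)O)C#N)([O:3]C(=[O:6])C)<-[cH-]5[cH]1[cH]4[cH]2[cH]53>>[Rh+2:2]<-1<-2<-3<-45(<-[O:3]=C(C)[OH:6])(<-[cH-]6[cH]1[cH]2[cH]3[cH]46)<-[n:4]1c(SC)c(C#N)c(nc1-c1cccc[c:1]15)OCC(O)=O`. As drawn, Rh2-C1 and H1-O6 form, and C1-H1 breaks. As drawn, the step is a metalation of an aromatic carbon by rhodium, with the proton passed to a bound carboxylate. Arrows in the drawing mark atoms through which ligands lend electrons to the metal, and neighbouring carbons with arrows are held side-on as one unit. Behind both geometries and energies stands OrbMol v2, which is a neural network potential. I read the metal now. In the starting complex Rh2 bears cyclopentadienyl and acetate. I find a further donor in N4, a nitrogen of a six-membered ring with two nitrogens. That ring carries a methylthio group, a cyano group, an oxyacetic acid arm and a phenyl ring. C1 belongs to the phenyl ring, next to the carbon that joins the two rings, and it holds H1. O3 is the acetate oxygen on Rh2, and O6 is its partner. The whole carries one positive charge, and the counterion was left out. The start is the form with one carboxylate arm free, and the cost of getting there from the chelate is not counted. Does C1 already sit near the metal before the step begins? At the start C1 touches Rh2, although the drawing gives no bond. How far must C1 travel to reach Rh2? In the reactant form Rh2-C1 is 2.50 Å, at the transition state 2.21 Å, in the product form 2.02 Å. When does H1 let go of C1? C1-H1 goes from 1.09 Å in the reactant form to 1.27 Å in the transition structure. How firmly has O6 caught it? At the transition state H1-O6 is 1.40 Å, in the product form 0.98 Å. On what line does H1 cross between them? The angle C1-H1-O6 is 165° at the saddle. Does the acetate loosen its hold on the metal as it takes H1? Rh2-O3 reads 2.06 Å in the transition state, against 2.02 Å in the reactant form and 2.14 Å in the product form. In the end Rh2, N4, two carbons and C1 make up a five-membered ring, and the new acid stays on Rh2 through O3. What bite does that ring take? The angle N4-Rh2-C1 is 77° in the transition state and 79° in the product form. Where does C1 stand against O3? The angle O3-Rh2-C1 measures 101° at the saddle. OrbMol v2 approximates ωB97M-V/def2-TZVPD, and a small network trained at that level on like steps corrected its electronic energies. Electronic energies contain no zero-point energy, and a hydrogen moves in this step. The measure is gas-phase electronic energy, from the starting form. The step asks for a climb of 5.5 kcal/mol to the saddle point. One starting conformer stands behind the barrier. Counted from the start, the final form is 15.9 kcal/mol lower.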